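The question is which bonds change in the step `Brc1ccc([C:3]#[N+:9][CH2-:5])cc1.CCN(C)[C:7]#[N:4]>>CCN(C)[C:7]1=[N:4][CH2:5][N:9]=[C:3]1c1ccc(Br)cc1`, and where this step stands in its class. Two bonds have to be made, C3-C7 and C5-N4, and none is drawn as broken. The step drawn here, read from left to right, is a 1,3-dipolar cycloaddition of a nitrile ylide to a cyano group. The left side holds two separate molecules. One, `[CH2-:5][N+:9]#[C:3]c1ccc(Br)cc1`, is the nitrile ylide: C3 carries a para-bromophenyl ring and a triple bond to N9, N9 bears the formal positive charge and a single bond to C5, and C5 is a methylene end with two hydrogens and the formal negative charge. The other, `CCN(C)[C:7]#[N:4]`, is a cyanamide: its cyano group has C7 triple-bonded to N4, and C7 is attached to an amine nitrogen that bears one ethyl and one methyl group. N4 carries nothing beyond C7. The right side is one neutral molecule, `CCN(C)[C:7]1=[N:4][CH2:5][N:9]=[C:3]1c1ccc(Br)cc1`, with a five-membered ring of three carbon and two nitrogen atoms. The new bond C3-C7 joins the carbon that bears the para-bromophenyl ring to the carbon that bears the amine nitrogen. The new bond C5-N4 joins the methylene end to the nitrogen of the cyano group. C7-N4, a triple bond on the left, is a double bond in the product. The triple bond between C3 and N9 is a double bond in the product as well. C5 stands between N4 and N9 as a ring methylene with two hydrogens. A reaction energy is the difference between the separate, relaxed molecules of the two sides; the two levels differ in how the energy is computed, not in the structures: the geometries are those of B3LYP-D3(BJ)/def2-SVP; the comparison is of electronic energies in the gas phase. This step's reaction energy is -66.8 kcal/mol at M06-2X/def2-TZVP and -71.4 kcal/mol at ωB97M-V/def2-TZVP; the shift is -4.6 kcal/mol. In this class, with 54 steps counted, the same change of level shifts the reaction energy by -4.0 kcal/mol in the median, by -4.6 kcal/mol to -3.4 kcal/mol in eight of ten; among those counted, this step lies at the lower end of that span. As to a further step of the class, the class's rule gives that step's reaction energy at ωB97M-V/def2-TZVP as the one at M06-2X/def2-TZVP less 4.0 kcal/mol, give or take 0.6 kcal/mol, as far as that span reaches from the median; what the margin covers is the shift's spread among the counted steps, not the error of either level. For this step the rule yields -66.8 kcal/mol less 4.0 kcal/mol, that is -70.8 kcal/mol; at ωB97M-V/def2-TZVP the calculation gives -71.4 kcal/mol, a gap of 0.6 kcal/mol, inside the margin; without the median shift the two values lie 4.6 kcal/mol apart.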